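In `Cc1cn[c:1]([O:8]/[CH:3]=[N:6]/C)nc1>>Cc1cn[c:1]([N:6](C)[CH:3]=[O:8])nc1`, C1-N6 has to form and C1-O8 has to break. As drawn, from left to right, this step is a Chapman rearrangement. The reactant carries a six-membered ring with two nitrogen atoms and a methyl group. C1 is the ring carbon between the two ring nitrogens, and the methyl group stands on the ring carbon opposite it. From C1 hangs the chain O8, C3, N6, where C3 bears one hydrogen and N6 a second methyl group. In the reactant as drawn, O8-C3 is single and C3-N6 is double. In the product `Cc1cn[c:1]([N:6](C)[CH:3]=[O:8])nc1`, N6 stands on C1 and keeps its methyl group, while C3 remains attached to both O8 and N6 as a formyl carbon. O8-C3 therefore rises to a double bond, and C3-N6 drops to a single bond. The ring carbon passes from one end of the three-atom chain to the other.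

How high is the barrier to this shift? How far does that number differ from one level of theory to the next? What reaction energy belongs to each level? The saddle point and the minima on both sides were optimised at B3LYP-D3(BJ)/def2-SVP in the gas phase, and every other level here is a single point on those structures. Barriers are counted from the reactant at its lowest located minimum; unless something else is named they are given in electronic energy, in the gas phase, at B3LYP-D3(BJ)/def2-SVP.

The geometry's own level yields a barrier of 35.3 kcal/mol in electronic energy above the reactant at its lowest located minimum at B3LYP-D3(BJ)/def2-SVP in the gas phase. The next single point gives a barrier of 36.4 kcal/mol in electronic energy above the reactant at its lowest located minimum at B3LYP/6-31G(d)//B3LYP-D3(BJ)/def2-SVP in the gas phase. Exchanging the functional and keeping the basis set leads to a barrier of 33.3 kcal/mol in electronic energy above the reactant at its lowest located minimum at PBE0-D3(BJ)/def2-SVP//B3LYP-D3(BJ)/def2-SVP in the gas phase. A change of both functional and basis set brings a barrier of 38.8 kcal/mol in electronic energy above the reactant at its lowest located minimum at M06-2X/6-311+G(d,p)//B3LYP-D3(BJ)/def2-SVP in the gas phase. One further pairing of functional and basis set comes to a barrier of 36.8 kcal/mol in electronic energy above the reactant at its lowest located minimum at ωB97M-V/def2-TZVP//B3LYP-D3(BJ)/def2-SVP in the gas phase.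

Now the two ends of the path. The geometry's own level assigns the step a reaction energy in electronic energy between the separate, relaxed molecules of the two sides at B3LYP-D3(BJ)/def2-SVP in the gas phase that comes to -28.0 kcal/mol. The next single point gives a reaction energy in electronic energy between the separate, relaxed molecules of the two sides at B3LYP/6-31G(d)//B3LYP-D3(BJ)/def2-SVP in the gas phase that comes to -24.5 kcal/mol. Exchanging the functional and keeping the basis set leads to a reaction energy in electronic energy between the separate, relaxed molecules of the two sides at PBE0-D3(BJ)/def2-SVP//B3LYP-D3(BJ)/def2-SVP in the gas phase that comes to -29.3 kcal/mol. The two remaining levels give a reaction energy in electronic energy between the separate, relaxed molecules of the two sides at M06-2X/6-311+G(d,p)//B3LYP-D3(BJ)/def2-SVP in the gas phase that comes to -24.8 kcal/mol and a reaction energy in electronic energy between the separate, relaxed molecules of the two sides at ωB97M-V/def2-TZVP//B3LYP-D3(BJ)/def2-SVP in the gas phase that comes to -23.7 kcal/mol.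

How far does each single-point barrier lie from that of the geometry's own level? Set against B3LYP-D3(BJ)/def2-SVP, B3LYP/6-31G(d)//B3LYP-D3(BJ)/def2-SVP raises the barrier, counted from the reactant at its lowest located minimum, by 1.1 kcal/mol, both in electronic energy in the gas phase, and set against B3LYP-D3(BJ)/def2-SVP, PBE0-D3(BJ)/def2-SVP//B3LYP-D3(BJ)/def2-SVP lowers the barrier, counted from the reactant at its lowest located minimum, by 2.0 kcal/mol, both in electronic energy in the gas phase. For the remaining two levels, set against B3LYP-D3(BJ)/def2-SVP, M06-2X/6-311+G(d,p)//B3LYP-D3(BJ)/def2-SVP raises the barrier, counted from the reactant at its lowest located minimum, by 3.5 kcal/mol, both in electronic energy in the gas phase, and set against B3LYP-D3(BJ)/def2-SVP, ωB97M-V/def2-TZVP//B3LYP-D3(BJ)/def2-SVP raises the barrier, counted from the reactant at its lowest located minimum, by 1.5 kcal/mol, both in electronic energy in the gas phase.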